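`CCOC(=O)C[C@@:2]1([Cl:6])[N:4]=[N:3]1`

C2-N4 and C2-N3 are the bonds to watch in this reaction: `CCOC(=O)C[C@@:2]1([Cl:6])[N:4]=[N:3]1>>CCOC(=O)C[C:2][Cl:6].[N:4]#[N:3]`. The step drawn here, read from left to right, is a loss of dinitrogen from a diazirine to a carbene.

What do you have on the left? You have one molecule, built around a three-membered ring of C2, N3 and N4. N3 and N4 are joined to each other by a double bond, and each of them is joined to C2 by a single bond. What else do the two nitrogens carry? Nothing: no hydrogen and no substituent. Now look at C2. Beyond its two ring bonds it carries two further groups. One is the chlorine atom Cl6, held by the single bond C2-Cl6. The other is a methylene carbon, which carries the ethyl ester group: a carbonyl carbon with its double-bonded oxygen and its ethoxy oxygen. The ester group lies outside the ring, and none of its atoms bears a label. No atom in the molecule carries a formal charge.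

Which bonds change? C2-N4 breaks and C2-N3 breaks, and those are the two bonds lost. N4-N3 rises to a triple bond. No bond forms between atoms that were apart. C2-Cl6 is drawn as a single bond on both sides of the arrow, and the ester group is drawn the same on both sides as well.

What is new on the right? There are now two molecules. N3 and N4 stand apart as dinitrogen, and the ring is gone. C2 is a carbene carbon with two neighbours, Cl6 and the methylene carbon.

Counted from the reactant at its lowest located minimum; in this class one molecule passes through the saddle point; all at B3LYP-D3(BJ)/def2-SVP, geometries and harmonic frequencies too, as an ideal gas at 298.15 K and 1 atm. The Gibbs free energy of activation is the electronic barrier plus the changes in zero-point energy and thermal enthalpy, plus the entropy term, which is minus the temperature times the change in entropy. 34.4 kcal/mol in electronic energy, 31.7 kcal/mol in free energy: a correction of -2.7 kcal/mol. One molecule keeps its translation and nearly all its rotation: the entropy term alone comes to -0.7 kcal/mol. 53 reactions counted for the class: a median correction of -2.1 kcal/mol, four in five between -2.8 kcal/mol and -1.3 kcal/mol; here it lies inside that range. For a further reaction of the class: its electronic barrier less 2.1 kcal/mol, margin 0.8 kcal/mol: enough in at least four of five counted reactions. Here: 32.3 kcal/mol with the median correction, 31.7 kcal/mol by the calculation: 0.6 kcal/mol apart, inside the margin.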